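The forecaster's first thought went to one drawing: `O=[C:3]1[CH:5]=[C:2](c2ccccc2)[C@H:6]1c1ccoc1>>O=[C:3]=[CH:5]/[C:2](c1ccccc1)=[CH:6]/c1ccoc1`. As drawn, from left to right, this step is an electrocyclic ring opening of a cyclobutenone to a vinylketene. What has to be known, ahead of any number? The structures settle the bookkeeping. The reactant holds a four-membered ring. In that ring C3 bears the oxygen, C2 bears the phenyl group and C6 bears the furyl group. C3-C6 breaks. C3-C5 rises to a double bond, C2-C6 rises to a double bond and C5-C2 drops to a single bond. That much can be read off the drawing. Three things stay open: how far C3-C6 is stretched at the saddle point, how high that saddle point stands, and where on the path it lies.

On the height, the forecaster reasoned that the carbonyl group and the two aryl groups should make the opening easier than in a ring without them. It also reasoned that breaking a sigma bond would still have to be paid for. The forecaster pictured C3-C6 at the saddle point drawn out beyond a single bond, with the ring still partly closed. The forecaster judged that the ketene would lie at about the energy of the reactant or somewhat beneath it. It concluded that the transition state should stand neither very near the start of the path nor very near its end.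

Now the calculation. Does the path hold more than one barrier? The path has a single stage, and its saddle point has a single imaginary frequency of 528i cm-1. How far has the ring bond been pulled apart? The optimised structures have a C3-C6 distance of 1.58 Å at the reactant end of the path and a C3-C6 distance of 2.11 Å at the transition state. The forecast of 2.10 Å for C3-C6 is 0.01 Å shorter than the calculated value and counts as a hit.

The next question is one of energy, and it needs a convention: energies are given in electronic energy at ωB97X-D/def2-SVP//B3LYP-D3(BJ)/def2-SVP in the gas phase, unless something else is named, and a barrier is counted from the minimum at the reactant end of the path. How do the two ends of the path compare? The calculation gives a reaction energy of 4.3 kcal/mol in electronic energy between the minima at the two ends of the path at ωB97X-D/def2-SVP//B3LYP-D3(BJ)/def2-SVP in the gas phase. And the saddle point itself? The climb comes out as a 26.4 kcal/mol barrier in electronic energy above the minimum at the reactant end of the path at ωB97X-D/def2-SVP//B3LYP-D3(BJ)/def2-SVP in the gas phase. The blind forecast of 26.0 kcal/mol for the barrier in electronic energy above the minimum at the reactant end of the path at ωB97X-D/def2-SVP//B3LYP-D3(BJ)/def2-SVP in the gas phase lies 0.4 kcal/mol under the calculated value and counts as a hit.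

What remains is how far the bonds have come at that saddle point, and this asks for a definition: the bond orders are of Wiberg's kind, in the IAO basis and the charges are IAO charges, at B3LYP-D3(BJ)/def2-SVP. Take the charges at the two ends of the bond that breaks. On the carbon bearing the oxygen stand a charge of 0.37 e on C3 at the reactant end of the path and a charge of 0.39 e on C3 at the transition state. On the carbon bearing the furyl group the calculation has a charge of -0.17 e on C6 at the reactant end of the path and a charge of -0.23 e on C6 at the transition state. The bond that breaks keeps a C3-C6 bond order of 0.40, and C3-C6 has made 58% of its change in bond order. The other ring bonds stand at a C3-C5 bond order of 1.33, a C2-C6 bond order of 1.23 and a C5-C2 bond order of 1.38. As to where the saddle point lies along the path, the blind forecast that the transition state would be central holds: the transition state is central.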